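`C[S@:7](=[O:9])[CH2:6][CH2:8]C1CC1>>C[S:7][OH:9].C1CC1[CH:8]=[CH2:6]`

`C[S@@:7](=[O:9])[CH2:6][CH2:8]C=O>>C[S:7][OH:9].O=C[CH:8]=[CH2:6]`

The two reactions drawn here belong to one class: read from left to right, each is a sulfoxide syn elimination.

The cyclopropyl member and the formyl member share one reacting core: a methyl sulfoxide in which S7 carries O9 and a chain of two carbons, with C6 bound to S7 and C8 bound to C6. In both reactions, H8 passes from C8 to O9. The H8-O9 bond forms, while the H8-C8 bond and the C6-S7 bond break. The C8-C6 bond rises to a double bond, and the S7-O9 bond drops to a single bond. The one group that differs stands on C8, an atom that loses its bond to H8. The cyclopropyl group is a ring of three carbons. The formyl group is an aldehyde group, attached through its carbonyl carbon. Both reactions give methanesulfenic acid, in which S7 holds the methyl group and O9, and O9 holds the former H8. The alkene containing C8 and C6 is vinylcyclopropane from the cyclopropyl member and acrolein from the formyl member.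

No lower barrier is named where the two lie within 1.0 kcal/mol; the geometries come from the gas phase for both media; the two barriers have one kind of zero: the reactant at its lowest located minimum; the kind of energy and the level stay the same throughout: electronic energy, at B3LYP-D3(BJ)/def2-SVP.

In the gas phase, the cyclopropyl member has a barrier of 24.8 kcal/mol and the formyl member one of 13.7 kcal/mol; between the two lies a gap of 11.1 kcal/mol, the formyl member being the lower.

In a conductor-like polarizable continuum model of toluene the barrier is 26.5 kcal/mol for the cyclopropyl member and 14.7 kcal/mol for the formyl member; between the two lies a gap of 11.8 kcal/mol, the formyl member being the lower.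

The cyclopropyl member's barrier moves by +1.7 kcal/mol from the gas phase to the conductor-like model of toluene, the formyl member's by +1.0 kcal/mol: the gap (the formyl member's barrier less the cyclopropyl member's) goes from -11.1 kcal/mol to -11.8 kcal/mol and so moves by 0.7 kcal/mol.

With 74 pairs of 69 reactions of this class counted, the same change of medium moves a barrier by 1.0 kcal/mol in the median and a pair's gap by 0.3 kcal/mol, sizes without sign; eight of ten gaps move by 0.8 kcal/mol or less; the order that is called in the gas phase, in 59 pairs, stands in the conductor-like model of toluene in 54, is turned round in none and is too close to call in 5; this pair is among those counted.

If a further pair of this class is in question, the gap in the gas phase stands for the gap in the conductor-like model of toluene, give or take 0.8 kcal/mol in eight cases of ten; the barriers themselves move at least twice as far: 1.0 kcal/mol in the median against 0.3 kcal/mol; these numbers leave aside how near the continuum model comes to the truth.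

Worked on this pair: a move of 0.7 kcal/mol, within the 0.8 kcal/mol that eight of ten keep; and the order stands: the lower barrier is the formyl member's in the gas phase and in the conductor-like model of toluene.

How often such an estimate holds was counted on some computed cases of the class; for further cases it may hold less often.

Oxidised sulfur needs a larger basis than def2-SVP. Outside that comparison, on the same geometries, the more reliable ωB97M-V/def2-TZVP gives gas-phase barriers of 37.9 kcal/mol for the cyclopropyl member and 22.2 kcal/mol for the formyl member.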